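`O=c1o[cH:9][cH:8][cH:1][c:2]1C(F)(F)F.c1csc([C:7]#[CH:6])c1`

Two bonds have to be made, C2-C7 and C9-C6, and none has to be broken outright, in the reaction `O=c1o[cH:9][cH:8][cH:1][c:2]1C(F)(F)F.c1csc([C:7]#[CH:6])c1>>O=C1O[C@H:9]2[CH:8]=[CH:1][C@:2]1(C(F)(F)F)[C:7](c1cccs1)=[CH:6]2`. The step drawn here, read from left to right, is a Diels-Alder reaction of a 2-pyrone with an alkyne. The left side has two molecules. The first, `O=c1o[cH:9][cH:8][cH:1][c:2]1C(F)(F)F`, is a six-membered ring of five carbons and one oxygen, with a carbonyl group on the ring carbon beside that oxygen. Its other four ring carbons run in the order C9, C8, C1, C2. C9 is bonded to the ring oxygen and carries one hydrogen, C8 and C1 carry one hydrogen each, and C2 is bonded to the carbonyl carbon and carries the trifluoromethyl group. The second molecule, `[CH:6]#[C:7]c1cccs1`, is a terminal alkyne: C7 is joined to a thiophene ring at the ring carbon next to sulfur, and C6 carries one hydrogen. The right side has one molecule, `O=C1O[C@H:9]2[CH:8]=[CH:1][C@:2]1(C(F)(F)F)[C:7](c1cccs1)=[CH:6]2`, a bridged bicyclic lactone. The new bond C2-C7 joins the carbon with the trifluoromethyl group to the carbon with the thiophene ring, and the new bond C9-C6 joins the carbon next to the ring oxygen to the alkyne's hydrogen-bearing end. C8-C9 drops to a single bond, C2-C1 drops to a single bond, and C1-C8 rises to a double bond. C7-C6, drawn triple in the alkyne, is drawn double in the product. C2 and C9 are now bridgeheads, linked by three two-atom bridges: the carbonyl carbon with the ring oxygen, C1 with C8, and C7 with C6. Reaction energies are differences between the separate, relaxed molecules of the two sides; both levels are run on one set of geometries, from B3LYP-D3(BJ)/def2-SVP; the energies are electronic, in the gas phase. For this step the calculation gives a reaction energy of -34.7 kcal/mol at B3LYP-D3(BJ)/def2-SVP and of -36.4 kcal/mol at ωB97M-V/def2-TZVP; the shift is -1.7 kcal/mol. In this class, with 389 steps counted, the shift has its median at -2.1 kcal/mol; -3.2 kcal/mol to -1.2 kcal/mol holds eight of ten; this step is among those counted and lies inside that span. With a further step of this class in hand, the reaction energy at ωB97M-V/def2-TZVP is estimated as the one at B3LYP-D3(BJ)/def2-SVP less 2.1 kcal/mol, usually to within 1.1 kcal/mol, as far as that span reaches from the median; it is the shift's spread that the margin measures: how near either level comes to the true value is another matter. For this step the rule yields -34.7 kcal/mol less 2.1 kcal/mol, that is -36.8 kcal/mol; the calculation at ωB97M-V/def2-TZVP has -36.4 kcal/mol, a gap of 0.4 kcal/mol, inside the margin.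

How often such an estimate holds was counted on some computed cases of the class; for further cases it may hold less often.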